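`C[CH:2]=[O:8].[H]/N=[C:7](/C)[C:6]#C`

A methyl group sits on C2 and another on C7 in the reaction as drawn: `C[CH:2]=[O:8].[H]/N=[C:7](/C)[C:6]#C>>[H]/N=[C:7](/C)[O:8][C@H:2](C)[C:6]#C`. A carbon-carbon bond forms, a carbon-oxygen bond forms, a carbon-carbon bond breaks and a carbon-oxygen double bond becomes a single bond: this step and the other members of its class, steps that start from two molecules, taken from a public data set and computed anew, share this pattern of bonds. For the class it counts which bonds change and which of them share an atom, nothing else in the molecules; no member has more than 10 non-hydrogen atoms.

What are the two molecules? One is acetaldehyde, `C[CH:2]=[O:8]`: C2 is its carbonyl carbon, bearing a hydrogen beside its methyl group, and O8 is its oxygen, joined to C2 by the double bond. The other, `[H]/N=[C:7](/C)[C:6]#C`, is an imine whose nitrogen bears one hydrogen. C7 carries the double bond to that nitrogen and the methyl group, and its third neighbour is C6, one carbon of an ethynyl group whose far carbon bears a hydrogen.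

Which bonds change? C6-C2 forms, C7-O8 forms, C7-C6 breaks and C2-O8 drops to a single bond. At the saddle point the reacting atoms C2, O8, C7 and C6 form a ring of four atoms.

What is new in the product, `[H]/N=[C:7](/C)[O:8][C@H:2](C)[C:6]#C`? The ethynyl group now stands on C2, which bears a hydrogen, the methyl group, O8 and C6 and is drawn as a stereocentre. O8 now links C2 to C7, and C7 bears O8 in place of C6.

Electronic energies in the gas phase, barriers from the separated molecules; both levels on geometries from B3LYP-D3(BJ)/def2-SVP. From M06-2X/def2-TZVP to ωB97M-V/def2-TZVP this step's barrier goes from 71.6 kcal/mol to 72.0 kcal/mol: by +0.4 kcal/mol. The class's own record, 73 steps computed alike: a median move of +0.9 kcal/mol, eight of ten from -0.5 kcal/mol to +1.5 kcal/mol: this step lies inside that span. The class's median move, +0.9 kcal/mol, is smaller than the allowance, so it is the allowance that counts; for a next step of this class computed alike, add the class's median to its barrier at M06-2X/def2-TZVP and allow 1.4 kcal/mol either way for the barrier at ωB97M-V/def2-TZVP: it held in eight of ten or more of these steps. If nothing is added, this step's barrier at M06-2X/def2-TZVP is 0.4 kcal/mol off the one at ωB97M-V/def2-TZVP; the sum with the median, 72.5 kcal/mol, is 0.5 kcal/mol off, within the allowance; for this one step adding the median widens the miss. This step is one of the 73 steps counted.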